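I start from what the forecaster could see: the two drawn molecules, the list of bonds that change, the level and the medium. It saw no energy, no distance, no bond order. I put myself in the same place and read the drawings.

Partner A is `C=C[CH:8](N)[OH:9]`, which bears H9, H8, C8 and O9, and partner B is `[CH2:1]=[O:2]`, which bears C1 and O2. The whole change is `[O:2]=[CH2:1].C=C[CH:8](N)[OH:9]>>[CH3:1][OH:2].C=C[C:8](N)=[O:9]`. Two hydrogens move across. H9 sits on O9 and must go to C1. H8 sits on C8 and must go to O2. I write the bonds down. H9-O9 breaks. H8-C8 breaks. C1-H9 forms. O2-H8 forms. C8-O9 rises to a double bond. C1-O2 drops to a single bond. The products are `[CH3:1][OH:2]` and `C=C[C:8](N)=[O:9]`. I count the reacting atoms: C8, O9, H9, C1, O2, H8. That is a ring of six atoms at the transition state.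

Now the forecaster's line of thought. The forecaster pictured both hydrogens crossing in one motion through that ring. It reasoned that the amino group on C8 would stabilise the developing carbonyl group and would ease the loss of H8. The forecaster thought the vinyl group would add conjugation to that carbonyl group. The forecaster judged the small carbonyl partner to be a willing taker of hydrogen. It reasoned that these features should make the step favourable in energy and should bring the barrier down. The forecaster argued that breaking two bonds and making two in one motion would still keep a price on the step. For H9-O9 it expected only a limited stretch of the oxygen-bound hydrogen. For H8-C8 the forecaster thought the stretch should be somewhat greater. The forecaster weighed the favourable energy against the two-bond reorganisation and guessed a central transition state.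

I turn to the calculation, geometry before energy. I take the hydroxyl hydrogen. The optimised reactant end has an H9-O9 distance of 0.97 Å at the reactant end of the path. The saddle point shows an H9-O9 distance of 1.08 Å at the transition state. On this distance, the forecast of 1.22 Å for H9-O9 is 0.14 Å longer than the calculated value and counts as a hit.

Next the hydrogen on carbon. I find an H8-C8 distance of 1.11 Å at the reactant end of the path. At the saddle point there is an H8-C8 distance of 1.40 Å at the transition state. The forecast of 1.34 Å for H8-C8 is 0.06 Å shorter than the calculated value and counts as a hit.

The two new bonds complete the ring. The computed structure has a C1-H9 distance of 1.56 Å and an O2-H8 distance of 1.17 Å. The motion across the saddle point carries a single imaginary frequency of 1528i cm-1.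

How high is the climb? I need a convention: barriers are counted from the complex of the two partners; unless something else is named they are given in electronic energy, in the gas phase, at M06-2X/def2-TZVP//B3LYP-D3(BJ)/def2-SVP. Two other levels come in as a check. One of them yields a barrier of 39.6 kcal/mol in electronic energy above the complex of the two partners at B3LYP-D3(BJ)/def2-SVP in the gas phase. Another yields a barrier of 52.1 kcal/mol in electronic energy above the complex of the two partners at ωB97M-V/def2-TZVP//B3LYP-D3(BJ)/def2-SVP in the gas phase. The reference level returns a barrier of 49.3 kcal/mol in electronic energy above the complex of the two partners at M06-2X/def2-TZVP//B3LYP-D3(BJ)/def2-SVP in the gas phase. As to that height, the blind forecast of 27.0 kcal/mol for the barrier in electronic energy above the complex of the two partners at M06-2X/def2-TZVP//B3LYP-D3(BJ)/def2-SVP in the gas phase lies 22.3 kcal/mol under the calculated value. The other side of the path ends with a reaction energy of -22.9 kcal/mol in electronic energy between the minima at the two ends of the path at M06-2X/def2-TZVP//B3LYP-D3(BJ)/def2-SVP in the gas phase.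

How far have the bonds come at the top? I fix the terms: by bond order is meant the Wiberg bond order in the IAO basis, by charge the IAO charge, at B3LYP-D3(BJ)/def2-SVP. For the pair around H8, H8-C8 has made 60% of its change in bond order at the transition state, and O2-H8 has made 60% of its change in bond order. For the pair around H9, H9-O9 has made 26% of its change in bond order, and C1-H9 has made 26% of its change in bond order. I also note that on average the four forming and breaking bonds stand at 43% of their change in bond order. Where the saddle point lies on the path is the remaining question: the blind forecast that the transition state would be central holds: the saddle point is central.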